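Let us start with the reaction exactly as it is drawn: `[CH:9]#[N+:2][S-:3].COC(=O)O[CH:5]=[C:1](C)C>>COC(=O)O[C@@H:5]1[CH:9]=[N:2][S:3][C:1]1(C)C`. As drawn, from left to right, this step is a 1,3-dipolar cycloaddition of a nitrile sulfide to an alkene.

What sits on the atoms that react? In the nitrile sulfide, C9 carries one hydrogen and, apart from that, only its triple bond to N2. N2 carries the formal plus charge and S3, at the far end of the chain, the formal minus charge. Neither N2 nor S3 bears a substituent of any kind.

Now the alkene. Its double bond joins C5 to C1, and you can see at once that its two ends differ. C5 bears one hydrogen and an oxygen, and that oxygen belongs to a methyl carbonate group. C1 bears two methyl groups and no hydrogen.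

Which bonds change? You can read them off the labels. Two bonds form. C9-C5 is a new bond from the carbon end of the nitrile sulfide to the oxygen-bearing carbon of the alkene. S3-C1 is a new bond from the sulfur end to the carbon with the two methyl groups. The alkene bond C5-C1 drops to a single bond. C9-N2 is drawn as a triple bond on the left of the arrow and as a double bond on the right.

What do you have in the product? A new five-membered ring, made up of C5, C9, N2, S3 and C1, and it carries no formal charges. C5 now has four different substituents and is drawn with a defined configuration, while C1 holds its two methyl groups beside the new bond to sulfur.

B3LYP-D3(BJ)/def2-SVP for energies, geometries and harmonic frequencies alike, ideal gases at 298.15 K and 1 atm each; in this class two molecules meet at the saddle point, and barriers count from the separated molecules. A Gibbs free energy of activation adds to the electronic barrier the changes in zero-point energy, thermal enthalpy and, times minus the temperature, entropy. The barrier goes from 6.6 kcal/mol in electronic energy to 19.3 kcal/mol in free energy: by +12.7 kcal/mol. By itself the entropy term is +12.4 kcal/mol: two molecules that moved freely are one unit at the saddle point, and that motion is now vibration. In the 491 reactions counted for this class the median correction is +13.3 kcal/mol, four in five from +12.2 kcal/mol to +14.8 kcal/mol; here it lies inside that range. Among these reactions a correction of +13.3 kcal/mol brought the electronic barrier to the one in free energy, within a margin of 1.5 kcal/mol, in at least four cases in five. Here: 19.9 kcal/mol by the sum, 19.3 kcal/mol by the calculation: 0.6 kcal/mol apart, inside the margin.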